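`C[Si](C)(C)[C:9]1=[CH:5][N:6](C)[C:2](=[O:1])[C:4]1=O`

Take the reactant as drawn. You are looking at a five-membered ring with one nitrogen and four carbons in it. N6 carries a methyl group and sits next to C2. C2 carries the carbonyl oxygen O1, and its other ring neighbour, C4, is a second carbonyl carbon. C4 is joined to C9, which carries the trimethylsilyl group. C9 is double-bonded to C5, the one ring carbon with a hydrogen on it, and C5 closes the ring back to N6. Now the reaction itself: `C[Si](C)(C)[C:9]1=[CH:5][N:6](C)[C:2](=[O:1])[C:4]1=O>>C[Si](C)(C)[C:9](/[CH:5]=[N:6]/C)=[C:4]=O.[C-:2]#[O+:1]`. The step drawn here, read from left to right, is a loss of carbon monoxide from a pyrrole-2,3-dione to an imidoylketene.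

Read the bonds off the two sides. N6-C2 breaks and C2-C4 breaks, so C2 leaves the ring with O1 on it, and the ring opens into a chain. Both of these bonds sit on the same carbon, the one between the ring nitrogen and the second carbonyl group. In the remaining chain, N6-C5 rises to a double bond, C9-C5 drops to a single bond and C4-C9 rises to a double bond; in the departing carbon monoxide, C2-O1 rises to a triple bond. The methyl group stays on N6, the trimethylsilyl group stays on C9, and C4 keeps its oxygen.

You will need two conventions for the numbers. Unless something else is named, barriers are counted from the minimum at the reactant end of the path and given in electronic energy, in the gas phase, at B3LYP-D3(BJ)/def2-SVP. Bond orders are Wiberg bond orders in the IAO basis and charges are IAO charges.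

Let us walk the path from the reactant end. Keep your eye on C2, the carbon that both breaking bonds share, and on its links to N6 and C4. 3% of the way along the stretch of the path in which the bonds change, the electronic energy at B3LYP-D3(BJ)/def2-SVP in the gas phase lies 8.6 kcal/mol above the minimum at the reactant end of the path; N6-C2 measures 1.42 Å (bond order 1.07), C2-C4 measures 1.72 Å (0.78).

How high is the top of the climb? The calculation gives a barrier of 42.6 kcal/mol in electronic energy above the minimum at the reactant end of the path at B3LYP-D3(BJ)/def2-SVP in the gas phase. Beside it stands a barrier of 41.6 kcal/mol in electronic energy above the minimum at the reactant end of the path at ωB97M-V/def2-TZVP//B3LYP-D3(BJ)/def2-SVP in the gas phase. Where does the transition state lie? 53% of the stretch of the path in which the bonds change lies before the transition state. And how far have the two breaking bonds changed there? At the transition state the two breaking bonds stand, on average, at 68% of their change in bond order; under 40% counts as early and over 60% as late, so it is late; the per cent of the stretch measures something else, the place on the way. The path runs in one stage.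

Now go over to the other side of the top, and look again at C2 and its two distances. 76% of the way along the stretch of the path in which the bonds change, the electronic energy at B3LYP-D3(BJ)/def2-SVP in the gas phase lies 40.0 kcal/mol above the minimum at the reactant end of the path; N6-C2 measures 2.32 Å (bond order 0.18), C2-C4 measures 2.49 Å (0.10). The path goes on beyond the point at 76% of that stretch: the energy there is still 8.1 kcal/mol above the minimum at the product end of the path. In the calculation, the whole step carries a reaction energy of 31.9 kcal/mol in electronic energy between the minima at the two ends of the path at B3LYP-D3(BJ)/def2-SVP in the gas phase. On the same geometries the more reliable ωB97M-V/def2-TZVP gives this step a reaction energy of +23.1 kcal/mol.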